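The question is which bonds change in the step `C1CC(/[CH:1]=[S+:9]/[O-:2])C1.CC(=O)[C:7]#[CH:6]>>CC(=O)[C:7]1=[CH:6][C@@H:1](C2CCC2)[S:9][O:2]1`, and how high its barrier stands.

In `[O-:2]/[S+:9]=[CH:1]/C1CCC1` the reacting carbon C1 carries one hydrogen and a cyclobutyl group, a four-membered ring of carbon atoms that takes no part in the bonds that change. C1 is drawn with a double bond to S9. S9 carries a formal positive charge, and O2, bonded to S9 alone, carries a formal negative charge. S9 stands between C1 and O2, the two terminal atoms of this three-atom unit. In `[CH:6]#[C:7]C(C)=O` a triple bond joins C6 and C7. C6 is the terminal carbon and bears one hydrogen; C7 bears an acetyl group, attached through its carbonyl carbon. The step drawn here, read from left to right, is a 1,3-dipolar cycloaddition of a sulfine (a thiocarbonyl oxide) to an alkyne.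

The two ends of the three-atom unit meet the two carbons of the triple bond, and the drawing pairs them in one particular way: C1 meets the hydrogen-bearing C6, and O2 meets the acetyl-bearing C7. C1-C6 forms as a new bond, and O2-C7 forms as a new bond. In the same step C1-S9 drops to a single bond and C6-C7 drops to a double bond. The product `CC(=O)[C:7]1=[CH:6][C@@H:1](C2CCC2)[S:9][O:2]1` is drawn with no formal charges and holds a new five-membered ring, made up of C1, C6, C7, O2 and S9. C1 is now a stereocentre bearing hydrogen, the cyclobutyl group, C6 and S9, and C7 now bears both the acetyl group and O2.

The geometries come from B3LYP-D3(BJ)/def2-SVP; the barriers, electronic energies in the gas phase, count from the separated molecules. The barrier of this step: 6.4 kcal/mol at B3LYP-D3(BJ)/def2-SVP; 17.9 kcal/mol at ωB97M-V/def2-TZVP; the move, +11.5 kcal/mol. The 511 steps of its class computed alike show +10.6 kcal/mol in the median for that change, eight of ten between +9.5 kcal/mol and +11.7 kcal/mol: this step lies inside that span. For a next step of this class computed alike: add the class's median to the barrier at B3LYP-D3(BJ)/def2-SVP and allow for 1.1 kcal/mol: so near the sum came to the barrier at ωB97M-V/def2-TZVP in eight of ten or more of these steps. For this step the sum is 17.0 kcal/mol and the barrier at ωB97M-V/def2-TZVP 17.9 kcal/mol: 0.9 kcal/mol apart, within the allowance.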